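`COC(=O)[C:4]1=[CH:5][C@H:6]2C[C@@H](C)[C@@H:1]1[O:8][C:2]2=O`

Note to self, read from the drawing. C4 carries the methyl ester and is double-bonded to C5. C1 bears O8 and sits beside the carbon with the methyl group. C6 bears the carbonyl carbon C2, and C2 is also bonded to O8, which closes a lactone bridge between C1 and C6.

The step as drawn: `COC(=O)[C:4]1=[CH:5][C@H:6]2C[C@@H](C)[C@@H:1]1[O:8][C:2]2=O>>COC(=O)[C:4]1=[CH:1][C@H](C)C[CH:6]=[CH:5]1.O=[C:2]=[O:8]`.

As drawn, from left to right, this step is a retro-Diels-Alder loss of carbon dioxide from the bicyclic adduct of a 2-pyrone and an alkene.

The bonds that break are C6-C2 and C1-O8. C2 and O8 leave as carbon dioxide, and O8-C2 rises to a double bond. In the ring, C4-C1 and C6-C5 each rise to a double bond, and C5-C4 drops to a single bond.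

The forecaster reasoned that two strong sigma bonds would break at once with only partial payback from the new pi bonds and the stable carbon dioxide fragment. The forecaster expected the ester to lower the barrier through conjugation with the forming double bond. The forecaster thought the step should run downhill in electronic energy, since the new pi bonds with conjugation and the opened bicycle would outweigh the two lost sigma bonds.

Now the height of the climb. Unless the sentence names something else, read every energy as electronic energy at ωB97M-V/def2-TZVP on geometries from B3LYP-D3(BJ)/def2-SVP in the gas phase and every barrier as measured from the reactant at its lowest located minimum.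

For this saddle point the calculation has a barrier that comes to 38.9 kcal/mol above the reactant at its lowest located minimum, in electronic energy at ωB97M-V/def2-TZVP//B3LYP-D3(BJ)/def2-SVP in the gas phase.

The blind forecast of 33.0 kcal/mol for the barrier in electronic energy above the reactant at its lowest located minimum at ωB97M-V/def2-TZVP//B3LYP-D3(BJ)/def2-SVP in the gas phase lies 5.9 kcal/mol under the calculated value.

Now the kinds of energy, one at a time. The zero-point term brings a barrier that comes to 36.3 kcal/mol above the reactant at its lowest located minimum, in electronic energy with zero-point energy at ωB97M-V/def2-TZVP//B3LYP-D3(BJ)/def2-SVP in the gas phase. Enthalpy is next, with a barrier that comes to 36.7 kcal/mol above the reactant at its lowest located minimum, in enthalpy at ωB97M-V/def2-TZVP//B3LYP-D3(BJ)/def2-SVP in the gas phase. The free-energy line opens with a barrier that comes to 35.8 kcal/mol above the reactant at its lowest located minimum, in free energy (harmonic, 1 atm) at ωB97M-V/def2-TZVP//B3LYP-D3(BJ)/def2-SVP in the gas phase.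

The treatment of low modes after Grimme gives each vibration an entropy between that of a harmonic oscillator and that of a free rotor, closer to the rotor the softer the vibration, while zero-point energy and enthalpy stay harmonic.

That treatment gives a barrier that comes to 35.8 kcal/mol above the reactant at its lowest located minimum, in free energy (low modes after Grimme, 1 atm) at ωB97M-V/def2-TZVP//B3LYP-D3(BJ)/def2-SVP in the gas phase. Switching the standard state on the harmonic line brings a barrier that comes to 35.8 kcal/mol above the reactant at its lowest located minimum, in free energy (harmonic, 1 M) at ωB97M-V/def2-TZVP//B3LYP-D3(BJ)/def2-SVP in the gas phase. With both switches the saddle point has a barrier that comes to 35.8 kcal/mol above the reactant at its lowest located minimum, in free energy (low modes after Grimme, 1 M) at ωB97M-V/def2-TZVP//B3LYP-D3(BJ)/def2-SVP in the gas phase.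

Next, the same geometries at other levels: on the geometries optimised at B3LYP-D3(BJ)/def2-SVP, the saddle point's and those of the minima on both sides, the barrier in electronic energy above the reactant at its lowest located minimum in the gas phase comes to 32.7 kcal/mol at B3LYP-D3(BJ)/def2-SVP, 41.1 kcal/mol at M06-2X/6-31G(d), 39.4 kcal/mol at M06-2X/def2-TZVP and 38.9 kcal/mol at ωB97M-V/def2-TZVP. As a shift, with B3LYP-D3(BJ)/def2-SVP as the reference, M06-2X/6-31G(d)//B3LYP-D3(BJ)/def2-SVP gives a barrier, counted from the reactant at its lowest located minimum, that is 8.4 kcal/mol higher, in electronic energy in the gas phase. Then, with B3LYP-D3(BJ)/def2-SVP as the reference, M06-2X/def2-TZVP//B3LYP-D3(BJ)/def2-SVP gives a barrier, counted from the reactant at its lowest located minimum, that is 6.7 kcal/mol higher, in electronic energy in the gas phase.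

Last, where the step leads. The path ends with a -4.4 kcal/mol reaction energy between the minima at the two ends of the path, in electronic energy at ωB97M-V/def2-TZVP//B3LYP-D3(BJ)/def2-SVP in the gas phase. The path also has a -7.1 kcal/mol reaction energy between the minima at the two ends of the path, in electronic energy at B3LYP-D3(BJ)/def2-SVP in the gas phase. The calculation adds a -0.7 kcal/mol reaction energy between the separate, relaxed molecules of the two sides, in electronic energy at ωB97M-V/def2-TZVP//B3LYP-D3(BJ)/def2-SVP in the gas phase.

The blind forecast of -10.0 kcal/mol for the reaction energy in electronic energy between the separate, relaxed molecules of the two sides at ωB97M-V/def2-TZVP//B3LYP-D3(BJ)/def2-SVP in the gas phase lies 9.3 kcal/mol under the calculated value.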